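`C[C@@H]1O[C@H:5](C)[O:1][CH2:3]1`

Two bonds have to break and one has to form: C3-H3 breaks, C5-H5 breaks, and H3-H5 forms, so that the two hydrogen atoms leave as a molecule of dihydrogen. The reactant `C[C@@H]1O[C@H:5](C)[O:1][CH2:3]1` is a five-membered ring with two oxygen atoms. C5 lies between both oxygen atoms and bears a methyl group and H5. C3 is the ring methylene carbon, bonded to O1 and bearing H3. O1 is thus the one atom that links the two carbon atoms giving up a hydrogen. In the drawn product `C[C@@H]1O[C:5](C)=[O+:1][CH-:3]1` the ring is kept, O1-C5 rises to a double bond, O1 carries a formal positive charge and C3 a formal negative charge; the second product is `[H][H]`. The whole change reads `C[C@@H]1O[C@H:5](C)[O:1][CH2:3]1>>C[C@@H]1O[C:5](C)=[O+:1][CH-:3]1.[H][H]`.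

The saddle point and the minima on both sides of it were optimised at B3LYP-D3(BJ)/def2-SVP in the gas phase; every other level is a single point on these structures. How high is the barrier for removing two hydrogen atoms from a closed-shell ring to leave a product drawn with separated charges? How does the number differ from one level to the next? One convention comes before the energies: what follows is electronic energy at B3LYP-D3(BJ)/def2-SVP in the gas phase wherever nothing else is named, with each barrier counted from the minimum at the reactant end of the path.

For the barrier, with the saddle point and the minima on both sides kept as optimised at B3LYP-D3(BJ)/def2-SVP, the barrier in electronic energy above the minimum at the reactant end of the path in the gas phase comes to 81.0 kcal/mol at B3LYP-D3(BJ)/def2-SVP, 82.2 kcal/mol at B3LYP/def2-SVP and 88.0 kcal/mol at ωB97M-V/def2-TZVP.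

The reaction energies are taken in the same order of levels. The geometry's own level yields a 77.0 kcal/mol reaction energy in electronic energy between the minima at the two ends of the path at B3LYP-D3(BJ)/def2-SVP in the gas phase. The second level in the list yields a 76.9 kcal/mol reaction energy in electronic energy between the minima at the two ends of the path at B3LYP/def2-SVP//B3LYP-D3(BJ)/def2-SVP in the gas phase. The third level in the list yields an 81.8 kcal/mol reaction energy in electronic energy between the minima at the two ends of the path at ωB97M-V/def2-TZVP//B3LYP-D3(BJ)/def2-SVP in the gas phase.

There remain the shifts of the barrier. For the second level, set against B3LYP-D3(BJ)/def2-SVP, B3LYP/def2-SVP//B3LYP-D3(BJ)/def2-SVP raises the barrier, counted from the minimum at the reactant end of the path, by 1.1 kcal/mol, both in electronic energy in the gas phase. For the third level, set against B3LYP-D3(BJ)/def2-SVP, ωB97M-V/def2-TZVP//B3LYP-D3(BJ)/def2-SVP raises the barrier, counted from the minimum at the reactant end of the path, by 6.9 kcal/mol, both in electronic energy in the gas phase.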